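What could the forecaster see, and what was hidden from it? It saw two drawn molecules, the list of bonds that change, and the name of the method; it saw no energy, no length and no bond order. To fix the names, partner A is `CC(=O)[C:5]#[N+:7][O-:4]`, which bears O4, C5 and N7, and partner B is `[CH2:8]=[CH:1]C(F)(F)F`, which bears C1 and C8. As drawn, partner A carries an acetyl group on C5, and partner B carries a trifluoromethyl group on C1 while C8 is a plain methylene end. The product `CC(=O)[C:5]1=[N:7][O:4][C@@H:1](C(F)(F)F)[CH2:8]1` is a ring of five atoms. C5-C8 forms and O4-C1 forms, and nothing is broken.

From there the forecaster reasoned that the barrier would be the cost of bending both partners toward the ring, offset by the bonding between them. It thought that the acetyl group pulls electrons out of the one partner and that the trifluoromethyl group does the same to the other, so neither should be a good donor toward the other. The barrier was therefore expected to lie above that of a well matched pair. On the geometry, the forecaster argued that the carbon end of the three-atom unit has the larger orbital coefficient and that the methylene end is unencumbered, so the carbon-carbon contact should be the tighter of the two. The oxygen-carbon contact was expected to stay longer. The forecaster judged that bond making would have gone only a small way at the saddle point, so the transition state should be early.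

What has to be known before any of this can be weighed? To begin with, whether there is one saddle point to talk about: the path runs in one stage, and the reacting atoms form a ring of five atoms at the saddle point, which has a single imaginary frequency of 348i cm-1.

How long is the carbon-carbon contact there? The optimised structure has a C5-C8 distance of 2.18 Å at the transition state, against a C5-C8 distance of 1.50 Å at the product end of the path. The blind forecast of 2.18 Å for C5-C8 at the transition state was exactly right, which counts as a hit.

And the contact to oxygen? Here the geometry shows an O4-C1 distance of 2.49 Å, against an O4-C1 distance of 1.45 Å at the product end of the path. For this second length, the blind forecast of 2.40 Å for O4-C1 at the transition state was 0.09 Å too short, which counts as a hit.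

Lengths alone do not say how much bonding exists, and a definition is needed for that: by bond order is meant the Wiberg bond order in the IAO basis, by charge the IAO charge, at B3LYP-D3(BJ)/def2-SVP. With it, C5-C8 stands at 28% of its change in bond order at the transition state, and O4-C1 stands at 18% of its change in bond order. Across the pair, the two forming bonds have made 23% of their change in bond order on average. As to where the saddle point sits on the path, the blind forecast that the transition state would be early holds: the transition state is early.

What does the bending cost, and what does the contact give back? A convention must come before any energy: unless something else is named, an energy here is a free energy (low modes after Grimme, 1 atm) at M06-2X/def2-TZVP on geometries from B3LYP-D3(BJ)/def2-SVP in the gas phase, and a barrier is counted from the complex of the two partners. In the split of the electronic barrier, the 15.0 kcal/mol of electronic energy to distort partner A, the 3.7 kcal/mol of electronic energy to distort partner B and the electronic interaction energy of -13.5 kcal/mol between them add up to the barrier of 5.2 kcal/mol in electronic energy above the separated molecules at B3LYP-D3(BJ)/def2-SVP in the gas phase.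

How high, finally, is the climb in the quantity that was asked for? The calculation finds a barrier in free energy (low modes after Grimme, 1 atm) above the complex of the two partners at M06-2X/def2-TZVP//B3LYP-D3(BJ)/def2-SVP in the gas phase that comes to 17.6 kcal/mol. Set against this number, the blind forecast of 19.0 kcal/mol for the barrier in free energy (low modes after Grimme, 1 atm) above the complex of the two partners at M06-2X/def2-TZVP//B3LYP-D3(BJ)/def2-SVP in the gas phase was 1.4 kcal/mol too high, which counts as a hit.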